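The bonds to be made and broken are named by the labels of the reaction `C=C[C:7](C)=[C:6]=O.C[C:5]1=[CH:8]C1>>C=C[C@@:7]1(C)[C:6](=O)[C@@H:8]2C[C@:5]12C`. The step drawn here, read from left to right, is a [2+2] cycloaddition of a ketene with an alkene to a cyclobutanone. Two bonds form, C7-C5 and C6-C8, and none breaks as drawn. The two double bonds that take part are C7-C6 and C8-C5, and each of them drops to a single bond. The ketene partner is `C=C[C:7](C)=[C:6]=O`. In it, C6 is the central carbon of the cumulated unit, double-bonded to oxygen on one side and to C7 on the other. C7 bears a methyl group and a vinyl group and carries no hydrogen. The double bond of the vinyl group is drawn unchanged on both sides of the reaction, as is the carbon-oxygen double bond at C6. The alkene partner is `C[C:5]1=[CH:8]C1`, a cyclopropene whose double bond lies inside a three-membered ring. C5 bears a methyl group, C8 bears a hydrogen, and both are joined to the unlabelled ring methylene, whose bonds are drawn unchanged. The labels pair the atoms crosswise: C7, with its two carbon substituents, meets C5, the methyl-bearing ring carbon, while C6 meets C8, the ring carbon that bears hydrogen. The product `C=C[C@@:7]1(C)[C:6](=O)[C@@H:8]2C[C@@:5]21C` contains a new four-membered ring of C7, C6, C8 and C5, a cyclobutanone with its carbonyl group at C6, fused along C8-C5 to the retained three-membered ring. C7 and C5 now each carry four carbon neighbours, C8 retains its hydrogen, and C7, C8 and C5 are drawn as stereocentres. Barriers from the separated molecules, in electronic energy, in the gas phase, on geometries optimised at B3LYP-D3(BJ)/def2-SVP. 8.3 kcal/mol at B3LYP-D3(BJ)/def2-SVP, 10.8 kcal/mol at B3LYP-D3(BJ)/def2-TZVP: this step's barrier moves by +2.5 kcal/mol between the two. Its class, 86 steps computed alike, has a median of +2.9 kcal/mol for that change, with eight of ten from +2.0 kcal/mol to +4.0 kcal/mol: this step lies inside that span. The barrier at B3LYP-D3(BJ)/def2-SVP with the class's median added came within 1.1 kcal/mol of the barrier at B3LYP-D3(BJ)/def2-TZVP in eight of ten or more of these steps: allow for as much on a next step of the class. This step's own sum, 11.2 kcal/mol, misses its barrier at B3LYP-D3(BJ)/def2-TZVP by 0.4 kcal/mol: within the allowance.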